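`COC(OC)/[C:8](=[N:3]\C)[N:6]=[N+:1]=[N-:2]`

What has to be made here, what has to be broken, and where does N3-N2 come in? You read that off the step as drawn: `COC(OC)/[C:8](=[N:3]\C)[N:6]=[N+:1]=[N-:2]>>COC(OC)[c:8]1[n:3](C)[n:2][n:1][n:6]1`. The step drawn here, read from left to right, is an azide-tetrazole ring closure.

Take the reactant. It is an imidoyl azide, and C8 carries three things: a double bond to N3, a single bond to N6 and a dimethoxymethyl group. N3 bears a methyl group. N6 opens the azide chain, which runs from N6 through N1 to N2, and that chain is drawn with a formal plus charge on N1 and a formal minus charge on N2.

Which atoms have to meet? Count along the molecule and you find a chain of five atoms with N3 at one end and N2 at the other; C8, N6 and N1 lie between them. N3-N2 forms, and it is the one new bond between atoms that were apart. What else changes? N3-C8 and N6-N1 each drop to a single bond, and C8-N6 rises to a double bond. Does any bond break outright? None does: every atom stays joined to the neighbours it had. One molecule goes in and one comes out, with no atom gained or lost.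

What do you have at the end? A five-membered tetrazole ring made of C8, N3, N2, N1 and N6, with the methyl group on N3 and the dimethoxymethyl group on C8 as its two substituents. The formal charges of the azide are gone from the drawing.

Both barriers are electronic energies in the gas phase, counted from the reactant at its lowest located minimum, on geometries from B3LYP-D3(BJ)/def2-SVP. From B3LYP/def2-SVP to B3LYP-D3(BJ)/def2-SVP this step's barrier goes from 14.6 kcal/mol to 13.3 kcal/mol: by -1.3 kcal/mol. In its class, 355 steps computed alike, the same change comes to -0.6 kcal/mol in the median and to between -1.0 kcal/mol and -0.5 kcal/mol in eight of ten: this step lies under the lower end of that span. Add the class's median to a barrier at B3LYP/def2-SVP: in eight of ten or more of these steps the sum lay within 0.4 kcal/mol of the barrier at B3LYP-D3(BJ)/def2-SVP; on a next step of the class allow for as much. For this step the sum did not come within the allowance: 14.0 kcal/mol, 0.7 kcal/mol from its barrier at B3LYP-D3(BJ)/def2-SVP.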